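`Brc1ccc([CH2:4][OH:1])cc1.COC[CH:3]=[O:8]>>Brc1ccc([CH:4]=[O:1])cc1.COC[CH2:3][OH:8]`

`Brc1ccc([CH2:4][OH:1])cc1.C1CC1[CH:3]=[O:8]>>Brc1ccc([CH:4]=[O:1])cc1.C1CC1[CH2:3][OH:8]`

Read from left to right, both reactions drawn here are of one class: each is an uncatalysed transfer of two hydrogens from an alcohol to a carbonyl group.

The single change between the two structures is the group on C3: a methoxymethyl group in the methoxymethyl member, a cyclopropyl group in the cyclopropyl member. The methoxymethyl group is a methylene carbon bearing a methoxy oxygen; the cyclopropyl group is a saturated ring of three carbons. In each member that group is bonded directly to C3, the carbonyl carbon of an aldehyde, and C3 is itself a reacting atom. The aldehyde is methoxyacetaldehyde in the methoxymethyl member and cyclopropanecarbaldehyde in the cyclopropyl member. The partner in both is para-bromobenzyl alcohol, a benzene ring with a bromine atom opposite the carbinol carbon C4, which carries the hydroxyl oxygen O1 and the hydrogen H4; H1 sits on O1. The bond changes are the same in both members. H4-C4 breaks and H4-C3 forms, while O1-H1 breaks and H1-O8 forms. C4-O1 rises to a double bond, and C3-O8 drops to a single bond. The products are para-bromobenzaldehyde in both members, with methoxyethanol from the methoxymethyl member and cyclopropylmethanol from the cyclopropyl member.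

No lower barrier is named where the two lie within 1.0 kcal/mol; the kind of energy and the level stay the same throughout: electronic energy, at B3LYP-D3(BJ)/def2-SVP; for either member a barrier is the height above the separated molecules; no structure is optimised anew in the solvent model: the geometries are the gas-phase ones.

In the gas phase the calculation gives 12.4 kcal/mol for the methoxymethyl member and 19.1 kcal/mol for the cyclopropyl member, a gap of 6.7 kcal/mol with the methoxymethyl member as the lower.

In a conductor-like polarizable continuum model of toluene the barrier is 14.5 kcal/mol for the methoxymethyl member and 20.2 kcal/mol for the cyclopropyl member: the two lie 5.7 kcal/mol apart, and the methoxymethyl member has the lower barrier.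

The change from the gas phase to the conductor-like model of toluene moves the methoxymethyl member's barrier by +2.1 kcal/mol and the cyclopropyl member's by +1.1 kcal/mol; the gap between the two, counted as the cyclopropyl member's barrier less the methoxymethyl member's, changes from +6.7 kcal/mol to +5.7 kcal/mol, by 1.0 kcal/mol.

For the 271 pairs counted in this class, which 267 reactions make up, barriers move by 1.4 kcal/mol in the median, gaps by 0.2 kcal/mol, each taken without its sign; in eight of ten pairs the gap moves by 0.5 kcal/mol at most; where the gap is called in the gas phase, in 163 pairs, the order holds in the conductor-like model of toluene in 144, turns in none and is too close to call in 19; this pair is among those counted.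

As for a further pair of this class, what the gap is in the gas phase serves as the estimate in the conductor-like model of toluene, and eight of ten stay within 0.5 kcal/mol of that; against a gap's 0.2 kcal/mol, a barrier's own median move is 1.4 kcal/mol: twice as much or more; the 0.5 kcal/mol comes from the spread of the gaps' moves and says nothing of the error of the continuum model.

The gap of this pair moves by 1.0 kcal/mol, which lies beyond the 0.5 kcal/mol that covers eight cases of ten; and the order stands: the lower barrier is the methoxymethyl member's in the gas phase and in the conductor-like model of toluene.

How often such an estimate holds was counted on some computed cases of the class; for further cases it may hold less often.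

Outside that comparison, on the same geometries, the more reliable ωB97M-V/def2-TZVP gives gas-phase barriers of 22.1 kcal/mol for the methoxymethyl member and 28.0 kcal/mol for the cyclopropyl member.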